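Which bonds have to be made and broken in `N#Cc1ccc([C:4]2=[CH:3][CH2:6][O:5][S@:8](=O)[CH2:2]2)cc1>>N#Cc1ccc([C:4]([CH:3]=[CH2:6])=[CH2:2])cc1.O=[S:8]=[O:5]`? C2-S8 and C6-O5 break, and no bond forms between atoms that stand apart in the reactant.

The step drawn here, read from left to right, is a retro-hetero-Diels-Alder loss of sulfur dioxide from a sultine to a diene.

What is the reactant? The sultine `N#Cc1ccc([C:4]2=[CH:3][CH2:6][O:5][S@:8](=O)[CH2:2]2)cc1` has a ring of six atoms, which read round in the order S8, O5, C6, C3, C4, C2. S8 is a stereocentre as drawn. It is bonded to O5 and C2 in the ring, and it carries a second oxygen outside the ring by a double bond.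

What sits at the ring carbons? C2 and C6 are methylene carbons. C3 bears one hydrogen and is joined to C4 by the one double bond of the ring. C4 carries a phenyl ring with a cyano group in the para position.

What is new in the products? The two breaks open the ring and leave two molecules. C2-C4 rises to a double bond and C3-C6 rises to a double bond, while C4-C3 drops to a single bond. This gives the diene `[CH2:6]=[CH:3][C:4](=[CH2:2])c1ccc(C#N)cc1`, with methylene ends at C2 and C6. O5-S8 rises to a double bond, and this gives `O=[S:8]=[O:5]`, in which S8 bears two oxygens, each by a double bond.

What shape has the transition state? At the saddle point the reacting atoms form a ring of six atoms, and the shape is endo.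

One level throughout, B3LYP-D3(BJ)/def2-SVP, geometries and harmonic frequencies included; 298.15 K, an ideal gas at 1 atm; in this class one molecule passes through the saddle point; each barrier is taken from the reactant at its lowest located minimum. From electronic to Gibbs free energy a barrier adds three changes: zero-point energy, thermal enthalpy, and entropy times minus the temperature. This step's barrier is 19.0 kcal/mol in electronic energy and 17.5 kcal/mol in free energy: a correction of -1.5 kcal/mol. Among 324 steps of this class the correction runs from -2.3 kcal/mol to -1.2 kcal/mol in four cases of five, with -1.9 kcal/mol as its median; the step told here lies inside that range. For a further step of the class: its electronic barrier less 1.9 kcal/mol, margin 0.7 kcal/mol: enough in at least four of five counted steps. Applied here the rule yields 17.1 kcal/mol, the calculation 17.5 kcal/mol; that leaves 0.4 kcal/mol, which is inside the margin.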